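`COC[NH2+:9][BH3-:1].C[N:5]=[CH2:7]>>COC[NH:9][BH2:1].C[NH:5][CH3:7]`

`Fc1ccc([NH2+:9][BH3-:1])cc1.C[N:5]=[CH2:7]>>Fc1ccc([NH:9][BH2:1])cc1.C[NH:5][CH3:7]`

The pair shown is made of two reactions of a single class: from left to right as drawn, a transfer of two hydrogens from an amine borane to an imine each time.

One group separates the two structures: the substituent on N9 is methoxymethyl in the methoxymethyl member and 4-fluorophenyl in the 4-fluorophenyl member. In each member the left-hand side holds two molecules. One is the amine borane, in which N9, formally positive, carries that group and the hydrogen H9 and is bonded to B1, formally negative, which carries the hydrogen H1. The other is the imine, with a methyl group on N5 and a methylene end at C7, and it is the same in both members. The right-hand side also holds two molecules: a neutral boron-nitrogen compound that lacks H9 and H1, and dimethylamine, which holds both. The bond changes are the same in both members. H9-N5 and H1-C7 are new on the right-hand side, and H9-N9 and B1-H1 are gone from it. C7-N5, double on the left-hand side, is a single bond on the right-hand side. On both sides the varied group stands directly on N9, an atom whose bonds change, two bonds from B1 and in a different molecule from N5 and C7. In the methoxymethyl member a methylene carbon binds to N9, with the oxygen further off. In the 4-fluorophenyl member a ring carbon binds to N9, with the fluorine at the opposite ring position.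

The reaction energies compared come from the single level B3LYP-D3(BJ)/def2-SVP, for the gas phase; a reaction energy is, for both members, the difference between the separate, relaxed molecules of the two sides, left-hand side subtracted from right-hand side; structures are not part of the comparison: reactants and products are those of B3LYP-D3(BJ)/def2-SVP, and so are the harmonic frequencies; lower means more negative or less positive, and a lower member is named only where the two differ by more than 1.0 kcal/mol; each free energy is that of ideal gases at 1 atm and 298.15 K.

The methoxymethyl member has a reaction energy of -30.8 kcal/mol in electronic energy, the 4-fluorophenyl member one of -35.1 kcal/mol: the 4-fluorophenyl member is lower in reaction energy by 4.3 kcal/mol.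

In free energy the reaction energy of the methoxymethyl member is -28.7 kcal/mol and that of the 4-fluorophenyl member -32.2 kcal/mol; the two differ by 3.5 kcal/mol, with the 4-fluorophenyl member the lower.

On paper, the 4-fluorophenyl member's reaction forwards and the methoxymethyl member's backwards add up to an exchange, whose energy is the 4-fluorophenyl member's reaction energy less the methoxymethyl member's.

Between electronic energy and free energy the shifts in reaction energy are +2.1 kcal/mol for the methoxymethyl member, +2.9 kcal/mol for the 4-fluorophenyl member; the difference reads -4.3 kcal/mol in electronic energy and -3.5 kcal/mol in free energy and so changes by 0.8 kcal/mol.

For 151 pairs from 125 reactions of the class, the median sizes are 2.0 kcal/mol for the shift of a reaction energy and 0.4 kcal/mol for the change of a difference; in eight pairs out of ten the change stays at 0.8 kcal/mol or less; 95 pairs can be ranked in electronic energy, and in free energy the ranking is unchanged in 83, reversed in none and lost, as too close, in 12; this pair is part of that count.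

If the pair is a new one of this class, carry the difference in electronic energy over unchanged; eight times out of ten the difference in free energy lies within 0.8 kcal/mol of that; the lower member stays the lower in 83 of 95 pairs that can be ranked; for a single reaction energy the median shift is 2.0 kcal/mol, two times the difference's 0.4 kcal/mol or more; the accuracy of the harmonic treatment is not what these counts test.

In this pair the difference changes by 0.8 kcal/mol, within the rule's 0.8 kcal/mol; the 4-fluorophenyl member stays the lower member, in electronic energy and in free energy.

How often such an estimate holds was counted on some computed cases of the class; for further cases it may hold less often.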